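In `C[Si](C)(C)C[Se:5]C.FC(F)(F)[C:9](=[O:3])[O:1][OH:8]>>C[Si](C)(C)C[Se@:5](C)=[O:8].FC(F)(F)[C:9]([OH:3])=[O:1]`, Se5-O8 and H8-O3 have to form, and O8-H8 and O8-O1 have to break. The step drawn here, read from left to right, is an oxidation of a selenide to the selenoxide by a peracid. Partner A is `C[Se:5]C[Si](C)(C)C`, which bears Se5, and partner B is `[O:3]=[C:9]([O:1][OH:8])C(F)(F)F`, which bears O1, O3, H8, O8 and C9.

What stands on the reacting atoms? Se5 carries a methyl group and a methylene group that leads to the trimethylsilyl group. O8 is bonded to O1 and to H8. O1 is bonded to C9, and C9 also bears O3 and the trifluoromethyl group. H8 has to pass from O8 to O3, while C9-O3 drops to a single bond and O1-C9 rises to a double bond.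

The drawing leaves several things open. How long are the four bonds at the saddle point? How far has each one come there? Does H8 move at the same time as O8 reaches Se5? Which partner gives up electrons? And how high is the climb?

Geometry comes first. The saddle point has 2.57 Å for Se5-O8 and 1.94 Å for H8-O3 and 0.98 Å for O8-H8 and 1.61 Å for O8-O1 at the transition state. The path starts with an O8-H8 distance of 1.00 Å at the reactant end of the path and an O8-O1 distance of 1.43 Å.

Distances leave open how far each bond has changed, and for that a second measure is needed. By bond order is meant the Wiberg bond order in the IAO basis, by charge the IAO charge, at B3LYP-D3(BJ)/def2-SVP. How far has the oxygen transfer come? Se5-O8 has made 18% of its change in bond order at the transition state, and O8-O1 has made 24% of its change in bond order. And the hydrogen? H8-O3 has made 6% of its change in bond order, and O8-H8 has made -11% of its change in bond order. The four forming and breaking bonds have made 9% of their change in bond order on average, and the transition state is early.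

In what sequence do the bonds move? Along the path H8-O3 lags behind Se5-O8, and along the path O8-H8 lags behind O8-O1. Along the path the bonds change in one stage, and along the path H8-O3 and O8-H8 change together.

Which way does the charge go? Partner A has given up 0.22 e of charge at the transition state, and partner B has taken up 0.22 e of charge at the transition state. The frontier orbitals point the same way: the gap from the HOMO of partner B to the LUMO of partner A at B3LYP-D3(BJ)/def2-SVP, 9.1 eV, is larger than the gap from the HOMO of partner A to the LUMO of partner B at B3LYP-D3(BJ)/def2-SVP, 3.9 eV.

Energies remain. Energies are given in free energy (low modes after Grimme, 1 atm) at ωB97M-V/def2-TZVP//B3LYP-D3(BJ)/def2-SVP in the gas phase and a barrier is counted from the complex of the two partners, unless something else is named. What does it cost to bend each partner into shape? The electronic distortion energy of partner A at B3LYP-D3(BJ)/def2-SVP in the gas phase, 2.4 kcal/mol, is smaller than that of partner B, 7.6 kcal/mol. What do the partners get back from each other? Their contact brings an electronic interaction energy of -16.8 kcal/mol between the two distorted partners at the transition state at B3LYP-D3(BJ)/def2-SVP in the gas phase.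

How high is the step, then? The calculation gives a barrier of 9.0 kcal/mol at ωB97M-V/def2-TZVP//B3LYP-D3(BJ)/def2-SVP in the gas phase, in free energy (low modes after Grimme, 1 atm), above the complex of the two partners. Where does it end? The path closes with a -50.7 kcal/mol reaction energy at ωB97M-V/def2-TZVP//B3LYP-D3(BJ)/def2-SVP in the gas phase, in free energy (low modes after Grimme, 1 atm), between the minima at the two ends of the path.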